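Student: How does `C=COCC#CC1CCC1` turn into `C=C=C(CC=O)C1CCC1`, and what does the path between them look like?

Tutor: Let us begin with the ring of six atoms in which the bonds change. Walk round it in the reactant, `C1CC([C:4]#[C:6][CH2:1][O:7][CH:5]=[CH2:3])C1`. C3 is the methylene end of a carbon-carbon double bond, and its partner in that bond is C5. C5 carries O7, O7 carries the methylene carbon C1, C1 is joined to C6, and C6 is tied to C4 by a triple bond. That makes a chain of six atoms held by five bonds, and the gap that closes the ring lies between C4 and C3. C4 also carries a cyclobutane ring. That ring has four carbons, and none of its bonds appears among those that change.

Now put the product beside it, `C1CC([C:4]([CH2:3][CH:5]=[O:7])=[C:6]=[CH2:1])C1`. C3 and C4 are bonded there, so C3-C4 forms. O7 has lost its link to C1, so O7-C1 breaks. Those are the only two bonds that appear or vanish. The other four bonds of the ring stay in place and change their order as drawn: C5-O7 rises to a double bond, C1-C6 rises to a double bond, C3-C5 drops to a single bond, and C6-C4 goes from a triple bond to a double bond. Read the result atom by atom: C6 stands between two double bonds, one to C1 and one to C4, O7 is the oxygen of a carbonyl group on C5, and C3 is the methylene link between C5 and C4.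

The step drawn here, read from left to right, is a propargyl Claisen-type [3,3]-sigmatropic rearrangement to an allene.

The structures leave several things open. Where on the path does the transition state lie? How high is it? What do C3-C4 and O7-C1 look like there? Do the bond changes run in one stage or in several? And where is each of those two bonds half changed?

Two conventions come in here. Throughout, energies are given in electronic energy at B3LYP-D3(BJ)/def2-SVP in the gas phase, unless something else is named, and a barrier is counted from the minimum at the reactant end of the path. Also, bond orders are Wiberg bond orders in the IAO basis.

Now follow the path from the reactant end, keeping your eye on the pair C3 and C4 and on the pair O7 and C1. On the climb, 4% into the stretch of the path in which the bonds change, the electronic energy at B3LYP-D3(BJ)/def2-SVP in the gas phase stands at 15.1 kcal/mol above the minimum at the reactant end of the path; C3-C4 is 2.62 Å long (bond order 0.05), O7-C1 is 1.47 Å long (0.88).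

Hold those two pairs of atoms in view and move up to the top of the climb. The transition state comes at 40% of the stretch of the path in which the bonds change. How does that place read in terms of the bonds? Judged by how far the bond changes have come, the transition state is early. Look again at the same two pairs of atoms. 40% into the stretch of the path in which the bonds change, the electronic energy at B3LYP-D3(BJ)/def2-SVP in the gas phase stands at 26.4 kcal/mol above the minimum at the reactant end of the path; C3-C4 is 2.22 Å long (bond order 0.32), O7-C1 is 1.83 Å long (0.50). For the height of this point, the calculation gives a 26.4 kcal/mol barrier in electronic energy above the minimum at the reactant end of the path at B3LYP-D3(BJ)/def2-SVP in the gas phase. Beside it stands a 30.8 kcal/mol barrier in electronic energy above the minimum at the reactant end of the path at ωB97M-V/def2-TZVP//B3LYP-D3(BJ)/def2-SVP in the gas phase.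

How do the bond changes run along the path? Along the path the bonds change in one stage. The new bond and the breaking bond each have their own mark on that stretch. C3-C4 is half changed at 52% of the stretch of the path in which the bonds change. O7-C1 is half changed at 42% of that stretch.

One more stop lies beyond the transition state, with the same two pairs of atoms in view. 50% into the stretch of the path in which the bonds change, the electronic energy at B3LYP-D3(BJ)/def2-SVP in the gas phase stands at 24.8 kcal/mol above the minimum at the reactant end of the path; C3-C4 is 2.11 Å long (bond order 0.46), O7-C1 is 1.94 Å long (0.35). At 50% of that stretch the path is not yet at its end: the energy there lies 46.5 kcal/mol above the minimum at the product end of the path. The step has a reaction energy in electronic energy between the minima at the two ends of the path at B3LYP-D3(BJ)/def2-SVP in the gas phase that comes to -21.7 kcal/mol.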